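`C[Si](C)(C)[CH:7]=[N+:6]=[N-:2].C1[CH:8]=[CH:5]1`

Two bonds have to be made: C7-C8 forms and N2-C5 forms. No bond is broken outright. In `C[Si](C)(C)[CH:7]=[N+:6]=[N-:2]` the carbon C7 carries the trimethylsilyl group and is joined to N6, which is joined in turn to the terminal N2. In `C1[CH:8]=[CH:5]1` the atoms C8 and C5 are the two doubly bonded carbons of a three-membered ring. Joining C7 to C8 and N2 to C5 closes a new ring in the product `C[Si](C)(C)[C@@H:7]1[N:6]=[N:2][C@H:5]2C[C@@H:8]12`. The bond C8-C5 drops to a single bond, and C7-N6 drops to a single bond as well. At the transition state the reacting atoms form a ring of five atoms. How high does this saddle point lie, and how does the answer depend on what is counted? A convention is needed before any value is quoted: what follows is electronic energy at ωB97M-V/def2-TZVP on geometries from B3LYP-D3(BJ)/def2-SVP in the gas phase wherever nothing else is named, with each barrier counted from the separated molecules. With that convention the calculation gives a barrier in electronic energy above the separated molecules at ωB97M-V/def2-TZVP//B3LYP-D3(BJ)/def2-SVP in the gas phase that comes to 10.9 kcal/mol. The kind of energy is varied next. Adding the vibrational ground state leads to a barrier in electronic energy with zero-point energy above the separated molecules at ωB97M-V/def2-TZVP//B3LYP-D3(BJ)/def2-SVP in the gas phase that comes to 12.2 kcal/mol. The thermal terms then yield a barrier in enthalpy above the separated molecules at ωB97M-V/def2-TZVP//B3LYP-D3(BJ)/def2-SVP in the gas phase that comes to 11.5 kcal/mol. The free energy of activation is the free energy of the transition state counted from the chosen starting point, the quantity that enters the rate constant. For this saddle point the computed result is a barrier in free energy (harmonic, 1 atm) above the separated molecules at ωB97M-V/def2-TZVP//B3LYP-D3(BJ)/def2-SVP in the gas phase that comes to 24.5 kcal/mol. As for the size of this step, going from electronic energy to free energy (harmonic, 1 atm) at B3LYP-D3(BJ)/def2-SVP in the gas phase raises the barrier, counted from the separated molecules, by 13.6 kcal/mol. With the other treatment of the low modes one obtains a barrier in free energy (low modes after Grimme, 1 atm) above the separated molecules at ωB97M-V/def2-TZVP//B3LYP-D3(BJ)/def2-SVP in the gas phase that comes to 24.6 kcal/mol. The level of theory is the second variable, and the geometries stay fixed. Side by side, on the geometries optimised at B3LYP-D3(BJ)/def2-SVP, the saddle point's and those of the minima on both sides, the barrier in electronic energy above the separated molecules in the gas phase comes to 7.0 kcal/mol at B3LYP-D3(BJ)/def2-SVP, 13.9 kcal/mol at B3LYP/6-31G(d), 12.0 kcal/mol at M06-2X/def2-TZVP, 10.1 kcal/mol at ωB97X-D/def2-SVP and 10.9 kcal/mol at ωB97M-V/def2-TZVP. Against the geometry's own level, set against B3LYP-D3(BJ)/def2-SVP, B3LYP/6-31G(d)//B3LYP-D3(BJ)/def2-SVP raises the barrier, counted from the separated molecules, by 6.9 kcal/mol, both in electronic energy in the gas phase. Likewise, set against B3LYP-D3(BJ)/def2-SVP, M06-2X/def2-TZVP//B3LYP-D3(BJ)/def2-SVP raises the barrier, counted from the separated molecules, by 5.1 kcal/mol, both in electronic energy in the gas phase. For the third of these levels, set against B3LYP-D3(BJ)/def2-SVP, ωB97X-D/def2-SVP//B3LYP-D3(BJ)/def2-SVP raises the barrier, counted from the separated molecules, by 3.1 kcal/mol, both in electronic energy in the gas phase. The medium is the third variable. For acetonitrile, going from the gas phase to the SMD (solvation model based on density) continuum model of acetonitrile at B3LYP-D3(BJ)/def2-SVP, in electronic energy, moves the barrier, counted from the separated molecules, by 0.4 kcal/mol, which counts as about the same. For toluene, going from the gas phase to the SMD (solvation model based on density) continuum model of toluene at B3LYP-D3(BJ)/def2-SVP, in electronic energy, moves the barrier, counted from the separated molecules, by 0.2 kcal/mol, which counts as about the same. What remains is the standard state, and with it the same saddle point has a barrier in free energy (low modes after Grimme, 1 M) above the separated molecules at ωB97M-V/def2-TZVP//B3LYP-D3(BJ)/def2-SVP in the gas phase that comes to 22.7 kcal/mol.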